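Let us start with what stands on the board: `CC[C@H:6]1[CH:2]=[CH:3][O:8]1>>CC/[CH:6]=[CH:2]/[CH:3]=[O:8]`. On the left we have a ring of four atoms: O8, C6, C2 and C3. C6 carries an ethyl group and one hydrogen, and it is drawn as a stereocentre. C2 and C3 carry one hydrogen each, and a double bond joins them. O8 carries nothing beyond the ring: it is bonded to C3 on one side and to C6 on the other. The ethyl group sits directly on one end of the bond that has to go, and the double bond of the ring stands next to that same carbon. On the right the ring is gone: we see an open chain with the ethyl group still on C6 and an aldehyde end at C3.

Reading across the arrow, we can list the changes. O8-C6 breaks. C2-C6 rises to a double bond. O8-C3 rises to a double bond. C3-C2 drops to a single bond. That makes one bond broken and three bonds changing order. As drawn, from left to right, this step is a four-electron ring opening of a 2H-oxete.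

Before we draw a curve, we agree on two conventions. Barriers are counted from the minimum at the reactant end of the path; unless something else is named they are given in electronic energy, in the gas phase, at B3LYP-D3(BJ)/def2-SVP. Bond orders are Wiberg bond orders in the IAO basis.

Now we walk along the path from the left of the board. The atoms to keep our eye on are O8 and C6, and the bond between them, O8-C6. 51% into the stretch of the path in which the bonds change, the electronic energy at B3LYP-D3(BJ)/def2-SVP in the gas phase stands at 23.2 kcal/mol above the minimum at the reactant end of the path; O8-C6 is 1.97 Å long (bond order 0.54).

How high is the top of the climb? The calculation gives a barrier of 23.3 kcal/mol in electronic energy above the minimum at the reactant end of the path at B3LYP-D3(BJ)/def2-SVP in the gas phase. Beside it stands a barrier of 25.8 kcal/mol in electronic energy above the minimum at the reactant end of the path at ωB97M-V/def2-TZVP//B3LYP-D3(BJ)/def2-SVP in the gas phase.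

Where along the stretch does that top lie? The transition state lies at 53% of the stretch of the path in which the bonds change. And how does that place stand against the progress of the bond changes? Judged by how far the bond changes have come, the transition state is central. How many stages does the path have? The path has a single stage. At what point is O8-C6 midway through its change? O8-C6 is half changed at 55% of the stretch of the path in which the bonds change.

We stay with O8-C6 and move on towards the right of the board. 95% into the stretch of the path in which the bonds change, the electronic energy at B3LYP-D3(BJ)/def2-SVP in the gas phase stands at 11.1 kcal/mol above the minimum at the reactant end of the path; O8-C6 is 2.26 Å long (bond order 0.14). The point at 95% of that stretch is not the path's end: its energy stands 38.7 kcal/mol above the minimum at the product end of the path. The step has a reaction energy of -27.6 kcal/mol in electronic energy between the minima at the two ends of the path at B3LYP-D3(BJ)/def2-SVP in the gas phase.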